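In `C[CH2:7][C@H:6](CC=O)[N+:3](C)(C)[O-:5]>>C/[CH:7]=[CH:6]/CC=O.C[N:3](C)[OH:5]`, the bonds that have to be made and broken are H7-O5, which forms, and H7-C7 and C6-N3, which break. The step drawn here, read from left to right, is a Cope elimination. The reactant is a tertiary amine oxide, a neutral molecule with two formal charges: N3 carries the positive charge and O5, bonded only to N3, the negative one. Besides O5, N3 bears two methyl groups and C6. C6 is a stereocentre with one hydrogen, C7, N3 and a methylene group that leads on to an aldehyde carbon. C7 is a methylene carbon that bears a methyl group and two hydrogens, one of them H7. H7 passes from C7 to O5 within the one molecule, and N3 parts from C6, taking O5 with it. Two molecules result. One is an alkene, in which C7-C6 rises to a double bond, drawn trans, with the methyl group on C7 and the aldehyde-bearing chain on C6. The other is dimethylhydroxylamine, with the former H7 on O5 and no formal charge on N3 or O5. The geometries come from B3LYP-D3(BJ)/def2-SVP; the barriers, electronic energies in the gas phase, count from the reactant at its lowest located minimum. The barrier of this step: 20.6 kcal/mol at B3LYP-D3(BJ)/def2-SVP; 21.9 kcal/mol at B3LYP-D3(BJ)/def2-TZVP; the move, +1.3 kcal/mol. The moves of 81 steps computed alike in its class have the median +2.8 kcal/mol; eight of ten of those steps lie between +1.5 kcal/mol and +3.7 kcal/mol: this step lies under the lower end of that span. Take the barrier at B3LYP-D3(BJ)/def2-SVP of a next step computed alike and add the median of its class; the barrier at B3LYP-D3(BJ)/def2-TZVP should lie within 1.3 kcal/mol of that: for eight of ten or more of the counted steps the allowance was enough. Taken as it is, this step's barrier at B3LYP-D3(BJ)/def2-SVP misses the one at B3LYP-D3(BJ)/def2-TZVP by 1.3 kcal/mol; after the median is added the sum, 23.4 kcal/mol, stands 1.5 kcal/mol away, outside the allowance; on this step the median added makes the miss larger, not smaller. This step is one of the 81 steps counted. With the geometries unchanged, a better level, ωB97M-V/def2-TZVP, gives this step a barrier of 29.4 kcal/mol.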